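A: The forecaster's first thought on seeing `[C-:2]#[N+:1][c:4]1cccc(C(F)(F)F)c1` and `[N:1]#[C:2][c:4]1cccc(C(F)(F)F)c1` was a shift of the ring carbon from one end of the isocyano group to the other. As drawn, C4 is bonded to N1 in the reactant and to C2 in the product. The trifluoromethyl group sits meta to C4 on both sides.

B: How did it picture the crossing?

A: The forecaster pictured C4 bridging both N1 and C2 in a three-membered arrangement. It reasoned that the climb would be costly because the migrating carbon must span a short triple bond that bends on the way.

B: And the trifluoromethyl group?

A: The forecaster thought that a meta group would touch the reacting site mainly through the single-bond framework. It expected the height of the barrier to stay close to that of the unsubstituted ring.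

B: What about the geometry?

A: The forecaster reasoned that C4 should lie roughly over the middle of the isocyano group. It expected the bond to N1 to be stretched beyond a normal single bond, and it expected the contact to C2 to be still the longer of the two. The forecaster judged that the saddle point would be central.

B: Then to the optimised structures. Where does the bond to nitrogen start?

A: The reactant has a C4-N1 distance of 1.38 Å at the reactant end of the path. The saddle point itself shows a C4-N1 distance of 1.77 Å at the transition state. The forecast of 1.80 Å for C4-N1 was 0.03 Å too long, which counts as a hit.

B: And the other contact of C4?

A: Here the optimised saddle point has a C4-C2 distance of 1.64 Å, and the nitrile ends with a C4-C2 distance of 1.44 Å at the product end of the path. On this length, the blind forecast of 1.86 Å for C4-C2 at the transition state was 0.22 Å too long.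

B: Is it a proper saddle point, and what moves in it?

A: It carries a single imaginary frequency of 397i cm-1. Within that mode, C4-N1 makes up 78% of the stretching of the two forming and breaking bonds in the imaginary mode.

B: How far have the bonds come in terms of bonding?

A: A word on terms: by bond order is meant the Wiberg bond order in the IAO basis, by charge the IAO charge, at B3LYP-D3(BJ)/def2-SVP. The calculation finds a C4-C2 bond order of 0.68 at the transition state and a C4-N1 bond order of 0.46. Expressed as progress, C4-C2 has made 62% of its change in bond order, and C4-N1 has made 58% of its change in bond order.

B: And averaged over the pair?

A: The two forming and breaking bonds have made 60% of their change in bond order on average. Besides, along the path the bonds change in one stage. As for where the saddle point lies, the blind forecast that the transition state would be central holds: this is a central transition state.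

B: Does the nitrogen change its charge on the way?

A: The computed charges are -0.11 e on N1 at the reactant end of the path and -0.17 e on N1 at the transition state.

B: Now the energies. Under which convention?

A: For what comes now, energies are given in electronic energy at ωB97M-V/def2-TZVP//B3LYP-D3(BJ)/def2-SVP in the gas phase, unless something else is named, and a barrier is counted from the minimum at the reactant end of the path. Between isocyanide and nitrile lies a -19.5 kcal/mol reaction energy in electronic energy between the minima at the two ends of the path at ωB97M-V/def2-TZVP//B3LYP-D3(BJ)/def2-SVP in the gas phase.

B: Does a surrounding medium matter for the climb?

A: For acetonitrile, going from the gas phase to the SMD (solvation model based on density) continuum model of acetonitrile at B3LYP-D3(BJ)/def2-SVP, in electronic energy, moves the barrier, counted from the reactant at its lowest located minimum, by 0.3 kcal/mol, which counts as about the same. For toluene, going from the gas phase to the SMD (solvation model based on density) continuum model of toluene at B3LYP-D3(BJ)/def2-SVP, in electronic energy, moves the barrier, counted from the reactant at its lowest located minimum, by 0.2 kcal/mol, which counts as about the same.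

B: And the climb itself, across the methods?

A: With the saddle point and the minima on both sides kept as optimised at B3LYP-D3(BJ)/def2-SVP, the barrier in electronic energy above the minimum at the reactant end of the path in the gas phase comes to 42.3 kcal/mol at B3LYP-D3(BJ)/def2-SVP, 39.0 kcal/mol at B3LYP/6-31G(d), 39.6 kcal/mol at B3LYP-D3(BJ)/def2-TZVP, 38.6 kcal/mol at M06-2X/6-31G(d) and 37.3 kcal/mol at ωB97M-V/def2-TZVP.

B: Set against the figure named in advance?

A: The blind forecast of 38.0 kcal/mol for the barrier in electronic energy above the minimum at the reactant end of the path at ωB97M-V/def2-TZVP//B3LYP-D3(BJ)/def2-SVP in the gas phase was 0.7 kcal/mol too high, which counts as a hit.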